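`C/[N:2]=[N+:6](\C)[N-:4]c1ccccc1F.Cl[C:5]#[CH:8]>>C[N:2]1[N:6](C)[N:4](c2ccccc2F)[C:5](Cl)=[CH:8]1`

`C/[N:2]=[N+:6](\C)[N-:4]c1ccccc1F.Br[C:5]#[CH:8]>>C[N:2]1[N:6](C)[N:4](c2ccccc2F)[C:5](Br)=[CH:8]1`

Taken from left to right as drawn, each of the two reactions is a 1,3-dipolar cycloaddition of an azimine to an alkyne.

In the chloro member and the bromo member alike, the left-hand side holds the same azimine, `C/[N:2]=[N+:6](\C)[N-:4]c1ccccc1F`: a chain of three nitrogens, N2, N6 and N4. N2 carries a methyl group and is double-bonded to N6. N6 carries the second methyl group and the formal positive charge. N4 carries the formal negative charge and the fluorophenyl ring. Beside the azimine stands a terminal alkyne, with C5 triple-bonded to C8 and a hydrogen on C8: `[CH:8]#[C:5]Cl` in the chloro member, `[CH:8]#[C:5]Br` in the bromo member. The right-hand side of each reaction is a single molecule with a five-membered ring of N2, N6, N4, C5 and C8: `C[N:2]1[CH:8]=[C:5](Cl)[N:4](c2ccccc2F)[N:6]1C` for the chloro member, `C[N:2]1[CH:8]=[C:5](Br)[N:4](c2ccccc2F)[N:6]1C` for the bromo member. Two bonds form, the same two in both reactions: N2-C8 and N4-C5. N2-N6 drops to a single bond, C5-C8 drops to a double bond, and the two formal charges are gone from the drawing. One group differs between the two reactions: a chlorine atom in the chloro member, a bromine atom in the bromo member. It stands on C5, itself an atom whose bonds change. On the left-hand side, C5 is the alkyne carbon without the hydrogen; on the right-hand side, it is the ring carbon between N4 and C8.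

A reaction energy is, for both members, the difference between the separate, relaxed molecules of the two sides, left-hand side subtracted from right-hand side; the four reaction energies are electronic energies, computed for the gas phase; lower means more negative or less positive, and a lower member is named only where the two differ by more than 1.0 kcal/mol; the structures of reactants and products were optimised once, at B3LYP-D3(BJ)/def2-SVP, and both levels use them.

For the reaction energy at M06-2X/def2-TZVP the calculation returns -58.0 kcal/mol for the chloro member and -54.7 kcal/mol for the bromo member: the chloro member is lower in reaction energy by 3.3 kcal/mol.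

The chloro member has a reaction energy of -61.3 kcal/mol at ωB97M-V/def2-TZVP, the bromo member one of -58.5 kcal/mol: the chloro member is lower in reaction energy by 2.8 kcal/mol.

Subtracting the chloro member's reaction energy from the bromo member's gives the energy of a formal exchange: the bromo member's reaction forwards, the chloro member's backwards.

As the level changes, the chloro member's reaction energy shifts by -3.3 kcal/mol, the bromo member's by -3.8 kcal/mol: the difference goes from +3.3 kcal/mol to +2.8 kcal/mol, a change of 0.5 kcal/mol.

In this class, where 590 pairs of 390 reactions are counted, signs aside, the median is 2.8 kcal/mol for a reaction energy's shift and 0.3 kcal/mol for a difference's change, and 0.7 kcal/mol bounds the change in eight pairs out of ten; 488 pairs can be ranked at M06-2X/def2-TZVP, and at ωB97M-V/def2-TZVP the ranking is unchanged in 459, reversed in none and lost, as too close, in 29; this pair was itself counted for the class.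

In the case of one more pair from this class, carry the difference at M06-2X/def2-TZVP over unchanged; eight times out of ten the difference at ωB97M-V/def2-TZVP lies within 0.7 kcal/mol of that; of the 488 ranked pairs the ranking survives in 459; for a single reaction energy the median shift is 2.8 kcal/mol: at least twice a difference's 0.3 kcal/mol; the counts compare one setting with the other and give no verdict on either level.

This pair: a change of 0.5 kcal/mol in the difference, within the 0.7 kcal/mol that covers eight pairs in ten; the ranking is the same both times: the chloro member lies lower at M06-2X/def2-TZVP and at ωB97M-V/def2-TZVP.

How often such an estimate holds was counted on some computed cases of the class; for further cases it may hold less often.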